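`COC(OC)[N:7]1[CH2:3][CH2:5][C:9]1=O`

I start with what is drawn. N7 carries a dimethoxymethyl group, an acetal carbon with two ether oxygens. C9 is the carbonyl carbon, joined to N7 and C5. C3 and C5 are plain methylene ends. The ring has four atoms.

I write the step down: `COC(OC)[N:7]1[CH2:3][CH2:5][C:9]1=O>>COC(OC)[N:7]=[C:9]=O.[CH2:3]=[CH2:5]`. I go through it bond by bond. C3-N7 breaks. C5-C9 breaks. C5-C3 rises to a double bond. N7-C9 rises to a double bond.

The step drawn here, read from left to right, is a [2+2] cycloreversion of a beta-lactam to an alkene and an isocyanate.

Now I ask what a forecaster would make of this from the structures alone. The forecaster reasoned that the group on N7 was electron-withdrawing. It reasoned that this group would do little to help the nitrogen lone pair. The forecaster argued that two strong sigma bonds must break, and that opening the small ring would repay only part of that cost. The forecaster expected a barrier close to that of a plain four-membered lactam. The forecaster judged the isocyanate favourable to form. It reasoned that the alkene and the isocyanate should still fall short of the intact ring in combined bond energy. The forecaster concluded that the step should cost energy overall.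

I need numbers now. Energies are given in electronic energy at ωB97M-V/def2-TZVP//B3LYP-D3(BJ)/def2-SVP in the gas phase, unless something else is named, and a barrier is counted from the reactant at its lowest located minimum. For the saddle point, the calculation gives a barrier of 60.0 kcal/mol in electronic energy above the reactant at its lowest located minimum at ωB97M-V/def2-TZVP//B3LYP-D3(BJ)/def2-SVP in the gas phase. The blind forecast of 52.0 kcal/mol for the barrier in electronic energy above the reactant at its lowest located minimum at ωB97M-V/def2-TZVP//B3LYP-D3(BJ)/def2-SVP in the gas phase lies 8.0 kcal/mol under the calculated value.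

I move on to the other kinds of energy. Zero-point energy is the vibrational energy that a molecule keeps even at absolute zero. With that term I have a barrier of 56.7 kcal/mol in electronic energy with zero-point energy above the reactant at its lowest located minimum at ωB97M-V/def2-TZVP//B3LYP-D3(BJ)/def2-SVP in the gas phase. Enthalpy comes next, with a barrier of 57.2 kcal/mol in enthalpy above the reactant at its lowest located minimum at ωB97M-V/def2-TZVP//B3LYP-D3(BJ)/def2-SVP in the gas phase. For free energy I write down a barrier of 56.3 kcal/mol in free energy (harmonic, 1 atm) above the reactant at its lowest located minimum at ωB97M-V/def2-TZVP//B3LYP-D3(BJ)/def2-SVP in the gas phase. The treatment of the low modes brings a barrier of 56.3 kcal/mol in free energy (low modes after Grimme, 1 atm) above the reactant at its lowest located minimum at ωB97M-V/def2-TZVP//B3LYP-D3(BJ)/def2-SVP in the gas phase. The standard state comes next, and there I note a barrier of 56.3 kcal/mol in free energy (harmonic, 1 M) above the reactant at its lowest located minimum at ωB97M-V/def2-TZVP//B3LYP-D3(BJ)/def2-SVP in the gas phase. Both changes applied at once give a barrier of 56.3 kcal/mol in free energy (low modes after Grimme, 1 M) above the reactant at its lowest located minimum at ωB97M-V/def2-TZVP//B3LYP-D3(BJ)/def2-SVP in the gas phase.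

Now I keep the geometries and change the level. The barrier in electronic energy above the reactant at its lowest located minimum in the gas phase, always with the saddle point and the minima on both sides as optimised at B3LYP-D3(BJ)/def2-SVP, comes to 58.1 kcal/mol at B3LYP-D3(BJ)/def2-SVP, 65.1 kcal/mol at PBE0-D3(BJ)/def2-SVP, 62.0 kcal/mol at ωB97X-D/6-311+G(d,p), 67.3 kcal/mol at ωB97X-D/def2-SVP and 60.0 kcal/mol at ωB97M-V/def2-TZVP. I take each against the geometry's own level in turn. Going from B3LYP-D3(BJ)/def2-SVP to PBE0-D3(BJ)/def2-SVP//B3LYP-D3(BJ)/def2-SVP, in electronic energy in the gas phase, raises the barrier, counted from the reactant at its lowest located minimum, by 6.9 kcal/mol. Then going from B3LYP-D3(BJ)/def2-SVP to ωB97X-D/6-311+G(d,p)//B3LYP-D3(BJ)/def2-SVP, in electronic energy in the gas phase, raises the barrier, counted from the reactant at its lowest located minimum, by 3.9 kcal/mol. And going from B3LYP-D3(BJ)/def2-SVP to ωB97X-D/def2-SVP//B3LYP-D3(BJ)/def2-SVP, in electronic energy in the gas phase, raises the barrier, counted from the reactant at its lowest located minimum, by 9.2 kcal/mol.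

Where does the step lead? I note a 13.8 kcal/mol reaction energy in electronic energy between the minima at the two ends of the path at B3LYP-D3(BJ)/def2-SVP in the gas phase. I also note a 14.8 kcal/mol reaction energy in electronic energy between the minima at the two ends of the path at ωB97M-V/def2-TZVP//B3LYP-D3(BJ)/def2-SVP in the gas phase. I finally have an 18.0 kcal/mol reaction energy in electronic energy between the separate, relaxed molecules of the two sides at ωB97M-V/def2-TZVP//B3LYP-D3(BJ)/def2-SVP in the gas phase. The blind forecast of 18.0 kcal/mol for the reaction energy in electronic energy between the separate, relaxed molecules of the two sides at ωB97M-V/def2-TZVP//B3LYP-D3(BJ)/def2-SVP in the gas phase is exactly the calculated value and counts as a hit.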